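Notes to self, starting with the groups at the reacting atoms as drawn. In `C[C:3]#[N+:9][S-:4]`, a methyl group sits on C3, and the chain runs from C3 through N9 to S4 at its end. In `C[C:2](C)=[CH:7]C=O`, C2 carries two methyl groups, and C7 carries one hydrogen and an aldehyde group. The whole step as drawn is `C[C:3]#[N+:9][S-:4].C[C:2](C)=[CH:7]C=O>>C[C:3]1=[N:9][S:4][C@H:7](C=O)[C:2]1(C)C`.

The step drawn here, read from left to right, is a 1,3-dipolar cycloaddition of a nitrile sulfide to an alkene.

Back to the nitrile sulfide: C3 and N9 share a triple bond, N9 has the formal plus charge, S4 has the formal minus charge, and a single bond joins nitrogen to sulfur. The two ends of this chain, C3 and S4, are the atoms that take up new bonds, and N9 in the middle gets none. In the alkene, C2 and C7 are joined by the double bond, and both of them take up a new bond too. The pairing as drawn: C3-C2 forms, joining the methyl-bearing end of the chain to the carbon with two methyl groups, and S4-C7 forms, joining the sulfur end to the carbon with the aldehyde group. C2-C7 drops to a single bond. C3-N9 is drawn triple on the left of the arrow and double on the right. The aldehyde group and the methyl groups come through with their own bonds as they were.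

The product `C[C:3]1=[N:9][S:4][C@H:7](C=O)[C:2]1(C)C` has a new five-membered ring of three carbons, one nitrogen and one sulfur, and it carries no formal charges. In it, C2 bears two methyl groups plus C3 and C7, and C3 keeps its methyl group. C7 bears S4, a hydrogen and the aldehyde group, and it is drawn as a stereocentre.

The geometries come from B3LYP-D3(BJ)/def2-SVP; the barriers, electronic energies in the gas phase, count from the separated molecules. This step's barrier reads 16.0 kcal/mol at B3LYP/def2-SVP and 5.8 kcal/mol at B3LYP-D3(BJ)/def2-SVP, a move by -10.2 kcal/mol. For that change the class's median is -9.6 kcal/mol over 453 steps computed alike; eight of ten lie between -11.5 kcal/mol and -7.5 kcal/mol; this step lies inside that span. The barrier at B3LYP/def2-SVP with the class's median added came within 2.1 kcal/mol of the barrier at B3LYP-D3(BJ)/def2-SVP in eight of ten or more of these steps: allow for as much on a next step of the class. Tried on this step: 6.4 kcal/mol expected, 5.8 kcal/mol found at B3LYP-D3(BJ)/def2-SVP: off by 0.6 kcal/mol, inside the allowance.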